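All four paths start from the same two molecules, the diene `C/[CH:3]=[CH:8]/[CH:6]=[CH:1]/Cl` and the aldehyde `Clc1ccccc1[CH:7]=[O:9]`. On the diene, C1 carries the chlorine and C3 carries the methyl group; on the aldehyde, C7 carries the chlorophenyl ring. In every path the carbon-oxygen double bond of the aldehyde adds across C1 and C3 of the diene, and a six-membered ring containing one oxygen closes. Whichever way this happens, C7-O9 drops to a single bond, C3-C8 drops to a single bond, C6-C1 drops to a single bond, and C8-C6 rises to a double bond.

The paths part over which end of the diene takes which end of the aldehyde. Path 1 and path 2 join C3 to C7 and C1 to O9, as drawn here for path 2: `C/[CH:3]=[CH:8]/[CH:6]=[CH:1]/Cl.Clc1ccccc1[CH:7]=[O:9]>>C[C@H:3]1[CH:8]=[CH:6][C@@H:1](Cl)[O:9][C@@H:7]1c1ccccc1Cl`. Path 3 and path 4 make the opposite pairing, where C1-C7 forms and C3-O9 forms, as drawn here for path 4: `C/[CH:3]=[CH:8]/[CH:6]=[CH:1]/Cl.Clc1ccccc1[CH:7]=[O:9]>>C[C@H:3]1[CH:8]=[CH:6][C@@H:1](Cl)[C@H:7](c2ccccc2Cl)[O:9]1`.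

Each pairing also comes in two forms. Path 1 and path 3 go through an endo transition state, path 2 and path 4 through an exo one, and in all four the reacting atoms form a ring of six atoms. Path 1 leads to `C[C@@H:3]1[CH:8]=[CH:6][C@H:1](Cl)[O:9][C@@H:7]1c1ccccc1Cl` and path 3 to `C[C@@H:3]1[CH:8]=[CH:6][C@H:1](Cl)[C@H:7](c2ccccc2Cl)[O:9]1`. The product of path 2 has the atoms of the path 1 product joined in the same order, with the configuration at C3 and C1 changed, and the products of path 4 and path 3 are related in the same way.

That leaves several open questions. How far have the two new bonds come at each transition state? How high is each barrier, and does the pairing or the endo or exo form separate them? Does the reaction energy go along with the barrier?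

Bond orders are Wiberg bond orders in the IAO basis, at B3LYP-D3(BJ)/def2-SVP. Take the exo paths to begin with. Path 2 shows C3-C7 at 2.10 Å and C1-O9 at 1.92 Å at the transition state of path 2. C3-C7 has covered 46% of the way to its product bond order, and C1-O9 has covered 40% of the way to its product bond order. Path 4, with the opposite pairing, shows C1-C7 at 2.13 Å and C3-O9 at 1.92 Å at the transition state of path 4. C1-C7 has covered 43% of the way to its product bond order, and C3-O9 has covered 44% of the way to its product bond order.

Now the endo paths. Path 1 shows C3-C7 at 2.07 Å and C1-O9 at 1.92 Å at the transition state of path 1. C3-C7 has covered 48% of the way to its product bond order, and C1-O9 has covered 40% of the way to its product bond order. Path 3 shows C1-C7 at 2.14 Å and C3-O9 at 1.91 Å at the transition state of path 3. C1-C7 has covered 44% of the way to its product bond order, and C3-O9 has covered 45% of the way to its product bond order.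

Next come the heights of these four transition states. Energies are given in electronic energy at ωB97M-V/def2-TZVP//B3LYP-D3(BJ)/def2-SVP in the gas phase and a barrier is counted from the separated molecules, unless something else is named. In rising order of the barrier in electronic energy above the separated molecules at ωB97M-V/def2-TZVP//B3LYP-D3(BJ)/def2-SVP in the gas phase: path 3, 22.4 kcal/mol; path 1, 23.8 kcal/mol, and path 4, 24.1 kcal/mol, about the same; path 2, 25.8 kcal/mol. Set the two endo paths side by side: the barrier in electronic energy above the separated molecules at ωB97M-V/def2-TZVP//B3LYP-D3(BJ)/def2-SVP in the gas phase of path 3 lies 1.4 kcal/mol below that of path 1. In the calculation, path 3 is favoured over path 1, of the paths computed. Staying with the pairing of C1 and C7, the barrier in electronic energy above the separated molecules at ωB97M-V/def2-TZVP//B3LYP-D3(BJ)/def2-SVP in the gas phase of path 4 lies 1.7 kcal/mol above that of path 3. For the exo form of the opposite pairing, the barrier in electronic energy above the separated molecules at ωB97M-V/def2-TZVP//B3LYP-D3(BJ)/def2-SVP in the gas phase of path 2 lies 3.4 kcal/mol above that of path 3. The whole spread comes to a range of 3.4 kcal/mol between the lowest and the highest value of the barrier in electronic energy above the separated molecules at ωB97M-V/def2-TZVP//B3LYP-D3(BJ)/def2-SVP in the gas phase in the series.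

Where on the path do these transition states stand? The transition state is central in all four paths. And how do the two new bonds compare on the paths that join C1 to C7? At the transition state of path 3, C3-O9 and C1-C7 are about equally far along, and C3-O9 and C1-C7 are about equally far along at the transition state of path 4.

Now the products. In rising order of the reaction energy in electronic energy between the separate, relaxed molecules of the two sides at ωB97M-V/def2-TZVP//B3LYP-D3(BJ)/def2-SVP in the gas phase: path 2, -29.3 kcal/mol; path 3, -27.8 kcal/mol; path 4, -25.8 kcal/mol; path 1, -24.3 kcal/mol. Does the reaction energy go along with the barrier here? Among the four paths, in three of the five pairs that differ in both, the lower barrier in electronic energy above the separated molecules at ωB97M-V/def2-TZVP//B3LYP-D3(BJ)/def2-SVP in the gas phase goes with the higher reaction energy between the separate, relaxed molecules of the two sides, in the other two with the lower: the two do not go one way together.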